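In `CC/[C:3]([CH+][CH:5]=[CH2:2])=[CH:4]\Cl>>CC[C:3]1=C[CH+:5][CH2:2][C@@H:4]1Cl` an ethyl group sits on C3, a chlorine and a hydrogen sit on C4, and two hydrogens sit on C2, the methylene end of the chain. The step drawn here, read from left to right, is a 4 pi electrocyclic ring closure of a pentadienyl cation.

What stands on the left? An open chain of five carbons runs C2, C5, an unlabelled carbon, C3, C4, with the ethyl group as its one branch. Two double bonds are drawn in it, C2-C5 at one end and C3-C4 at the other. C5 carries one hydrogen. The unlabelled carbon between C5 and C3 also carries one hydrogen, and it bears the formal positive charge. Chlorine is the one atom of the molecule that is neither carbon nor hydrogen.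

Which atoms are joined, and what becomes of the double bonds? The two ends of the chain meet: the new bond C2-C4 forms, between the methylene end and the carbon that carries the chlorine. C2-C5 drops to a single bond, and C3-C4 drops to a single bond. No bond breaks, and the species on each side carries one positive charge.

What is new on the right? A ring of five carbons has closed, with the ethyl group as a substituent on it. A double bond is drawn between C3 and the unlabelled carbon, and the formal positive charge now stands on C5. C2 is a ring methylene, and C4 is a stereocentre, drawn in one configuration, bearing its chlorine and its hydrogen.

Both barriers are electronic energies in the gas phase, counted from the reactant at its lowest located minimum, on geometries from B3LYP-D3(BJ)/def2-SVP. -1.5 kcal/mol: by so much this step's barrier moves from M06-2X/def2-TZVP, 11.7 kcal/mol, to ωB97M-V/def2-TZVP, 10.2 kcal/mol. Eight of ten of the 188 steps of its class computed alike show a move between -1.7 kcal/mol and -0.8 kcal/mol, with a median of -1.2 kcal/mol: this step lies inside that span. In eight of ten or more of these steps the class's median, added to the barrier at M06-2X/def2-TZVP, gave the barrier at ωB97M-V/def2-TZVP to within 0.5 kcal/mol: on a next step of the class computed alike allow for that much. This step's own sum, 10.5 kcal/mol, misses its barrier at ωB97M-V/def2-TZVP by 0.3 kcal/mol: within the allowance; without the median added the miss is 1.5 kcal/mol; this step is one of the 188 steps counted.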